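Which bonds, named by their atom labels, have to be made and broken in `[H]/N=N\[CH:8]=[CH2:3].O[CH2:4][CH3:5]>>O[CH:4]=[CH2:5].[H]/N=N\[CH2:8][CH3:3]`?

By its class are meant the steps of two public data sets, computed anew, that share its pattern of bonds formed, broken and changed in order between the same elements.

Two bonds form, H4-C8 and H5-C3, and two break, C4-H4 and C5-H5. All four are bonds between carbon and hydrogen. H4 passes from C4 to C8, and H5 passes from C5 to C3.

Which molecule gives up these hydrogens? It is `[CH3:5][CH2:4]O`, ethanol. C4 carries the hydroxyl group, H4, one further hydrogen and C5. C5 carries H5, two further hydrogens and C4. The two departing hydrogens stand on neighbouring carbons.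

Which molecule takes them up? It is `[H]/N=N\[CH:8]=[CH2:3]`, a vinyl diazene: a nitrogen-nitrogen double bond with a hydrogen on one nitrogen and a vinyl group on the other, the two drawn cis to each other. C8 is the vinyl carbon joined to nitrogen, and it bears one hydrogen. C3 is the methylene end of the vinyl group, and it bears two hydrogens. The two receiving carbons are neighbours as well.

What holds the reacting atoms at the saddle point? There they form a ring of six atoms: C4, H4, C8, C3, H5 and C5. The nitrogen-nitrogen double bond and the carbon-oxygen bond are drawn unchanged on both sides of the reaction.

What is new in the products? C4-C5 rises to a double bond in `C=CO`, the enol, and C8-C3 drops to a single bond in `[H]/N=N\[CH2:8][CH3:3]`, the ethyl diazene, whose C3 is now a methyl end.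

On geometries from B3LYP-D3(BJ)/def2-SVP throughout: electronic energies in the gas phase, with barriers from the separated molecules. This step's barrier is 44.8 kcal/mol at B3LYP/def2-SVP and 39.2 kcal/mol at B3LYP-D3(BJ)/def2-SVP: it moves by -5.6 kcal/mol. Of its class 71 steps are computed alike: for them that move has a median of -5.7 kcal/mol, and eight of ten lie between -6.9 kcal/mol and -4.7 kcal/mol: this step lies inside that span. Add the class's median to a barrier at B3LYP/def2-SVP: in eight of ten or more of these steps the sum lay within 1.2 kcal/mol of the barrier at B3LYP-D3(BJ)/def2-SVP; on a next step of the class allow for as much. On this step itself 44.8 kcal/mol with the median added gives 39.1 kcal/mol, 0.1 kcal/mol from the 39.2 kcal/mol at B3LYP-D3(BJ)/def2-SVP: within that allowance; taken as it is, the barrier at B3LYP/def2-SVP misses that at B3LYP-D3(BJ)/def2-SVP by 5.6 kcal/mol; this step is one of the 71 steps counted.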